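At the reactant end of the path lie two separate molecules, the azomethine imine `CC(=O)[N-:5][N+:4](C)=[CH2:9]` and the alkyne `COB(OC)[C:2]#[CH:6]`. In the azomethine imine, N4 carries a positive formal charge, a methyl group and a double bond to the methylene carbon C9. N5, bonded to N4, carries a negative formal charge and an acetyl group. The atoms C9, N4 and N5 thus form a chain of three, with C9 and N5 at its two ends. The alkyne has a triple bond between C2, which bears the dimethoxyboryl group, and C6, which bears a hydrogen atom. The step as drawn runs `CC(=O)[N-:5][N+:4](C)=[CH2:9].COB(OC)[C:2]#[CH:6]>>COB(OC)[C:2]1=[CH:6][N:5](C(C)=O)[N:4](C)[CH2:9]1`. As drawn, from left to right, this step is a 1,3-dipolar cycloaddition of an azomethine imine to an alkyne.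

C9-C2 and N5-C6 are the two bonds that form, each joining one end of the chain to one carbon of the alkyne. C9-N4 drops to a single bond, and C2-C6, drawn as a triple bond, stands as a double bond in the drawn product. That product holds a five-membered ring with two neighbouring nitrogen atoms, and it carries no formal charges. As drawn, the acetyl group on N5 and the methyl group on N4 keep their bonds, and the dimethoxyboryl group stays on C2.

For the energies along this path, read every energy as electronic energy at B3LYP-D3(BJ)/def2-SVP in the gas phase unless the sentence names something else, and every barrier as measured from the complex of the two partners. By bond order is meant the Wiberg bond order in the IAO basis. Near the start of the stretch, the atom pairs to look at are C9 with C2 and N5 with C6. Once 2% of the stretch of the path in which the bonds change lies behind, the electronic energy at B3LYP-D3(BJ)/def2-SVP in the gas phase has come to 4.1 kcal/mol above the complex of the two partners; C9-C2 measures 2.86 Å (bond order 0.05), N5-C6 measures 2.55 Å (0.08).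

Where does the transition state lie? The transition state comes at 39% of the stretch of the path in which the bonds change. How high is the barrier? The calculation gives a barrier in electronic energy above the complex of the two partners at B3LYP-D3(BJ)/def2-SVP in the gas phase that comes to 8.6 kcal/mol. Beside it stands a barrier in electronic energy above the complex of the two partners at ωB97M-V/def2-TZVP//B3LYP-D3(BJ)/def2-SVP in the gas phase that comes to 12.6 kcal/mol. How far have the two forming bonds changed at the transition state? The two forming bonds have made 27% of their change in bond order at the transition state, on average: by that measure (under 40% early, over 60% late) it is early; where it lies on the way, in per cent of the stretch, is another measure. The path has a single stage.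

The same atom pairs, C9 with C2 and N5 with C6, can now be read at the saddle point. Once 39% of the stretch of the path in which the bonds change lies behind, the electronic energy at B3LYP-D3(BJ)/def2-SVP in the gas phase has come to 8.6 kcal/mol above the complex of the two partners; C9-C2 measures 2.40 Å (bond order 0.24), N5-C6 measures 2.10 Å (0.34). The point at 39% of that stretch is not the path's end: its energy stands 64.3 kcal/mol above the minimum at the product end of the path. The step shows a reaction energy in electronic energy between the minima at the two ends of the path at B3LYP-D3(BJ)/def2-SVP in the gas phase that comes to -55.7 kcal/mol.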